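Which number should I quote as the barrier when this ring loses two hydrogens?

Start with what is drawn on the left of `N#Cc1ccc([C@H:8]2[CH:5]=[CH:3][CH2:6][CH:4]=[CH:9]2)cc1>>N#Cc1ccc(-[c:8]2[cH:5][cH:3][cH:6][cH:4][cH:9]2)cc1.[H][H]`. The reactant holds a six-membered ring. C8 and C6 stand opposite each other in it. C8 carries H8 and the cyanophenyl ring, with the cyano group para to the ring junction, and C6 is a methylene carbon carrying H6. Each of these two carbons is flanked by the double bonds C5-C3 and C4-C9.

The step drawn here, read from left to right, is a loss of dihydrogen from a cyclohexa-1,4-diene to an arene.

The bonds H8-C8 and C6-H6 break, and H8-H6 forms. The six ring carbons end as an arene ring joined to the cyanophenyl ring.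

The forecaster reasoned that both carbon-hydrogen bonds would have to stretch considerably before the new ring and the new bond between the hydrogens paid anything back. The forecaster expected the aryl group on C8 to help slightly, since conjugation with the cyanophenyl ring should begin to develop on the way to the saddle point. The forecaster reasoned that the new ring and the two lost carbon-hydrogen bonds would nearly balance, and that conjugation between the two aryl rings should tip the result slightly toward the products.

Now we need a convention. Barriers are counted from the reactant at its lowest located minimum; unless something else is named they are given in electronic energy, in the gas phase, at ωB97M-V/def2-TZVP//B3LYP-D3(BJ)/def2-SVP.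

On that footing the step faces a barrier in electronic energy above the reactant at its lowest located minimum at ωB97M-V/def2-TZVP//B3LYP-D3(BJ)/def2-SVP in the gas phase that comes to 48.9 kcal/mol. The blind forecast of 45.0 kcal/mol for the barrier in electronic energy above the reactant at its lowest located minimum at ωB97M-V/def2-TZVP//B3LYP-D3(BJ)/def2-SVP in the gas phase lies 3.9 kcal/mol under the calculated value.

Next, take the kinds of energy one at a time. The first rung of the ladder carries a barrier in electronic energy with zero-point energy above the reactant at its lowest located minimum at ωB97M-V/def2-TZVP//B3LYP-D3(BJ)/def2-SVP in the gas phase that comes to 43.8 kcal/mol. The second carries a barrier in enthalpy above the reactant at its lowest located minimum at ωB97M-V/def2-TZVP//B3LYP-D3(BJ)/def2-SVP in the gas phase that comes to 43.4 kcal/mol. The third carries a barrier in free energy (harmonic, 1 atm) above the reactant at its lowest located minimum at ωB97M-V/def2-TZVP//B3LYP-D3(BJ)/def2-SVP in the gas phase that comes to 44.8 kcal/mol.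

Grimme's treatment of low modes gives each vibration an entropy between that of a harmonic oscillator and that of a free rotor, the softer the vibration the closer to the rotor, while zero-point energy and enthalpy stay harmonic. With that treatment the step carries a barrier in free energy (low modes after Grimme, 1 atm) above the reactant at its lowest located minimum at ωB97M-V/def2-TZVP//B3LYP-D3(BJ)/def2-SVP in the gas phase that comes to 44.4 kcal/mol.

The last choice is the standard state, and it pairs with either treatment of the vibrations. The step then carries a barrier in free energy (harmonic, 1 M) above the reactant at its lowest located minimum at ωB97M-V/def2-TZVP//B3LYP-D3(BJ)/def2-SVP in the gas phase that comes to 44.8 kcal/mol and a barrier in free energy (low modes after Grimme, 1 M) above the reactant at its lowest located minimum at ωB97M-V/def2-TZVP//B3LYP-D3(BJ)/def2-SVP in the gas phase that comes to 44.4 kcal/mol.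

The path also has a starting point of its own, the minimum at its reactant end. There the step shows a barrier in electronic energy above the minimum at the reactant end of the path at ωB97M-V/def2-TZVP//B3LYP-D3(BJ)/def2-SVP in the gas phase that comes to 48.8 kcal/mol.

The last question is where the step leads. The calculation arrives at a reaction energy in electronic energy between the separate, relaxed molecules of the two sides at ωB97M-V/def2-TZVP//B3LYP-D3(BJ)/def2-SVP in the gas phase that comes to -1.5 kcal/mol. The blind forecast of -1.0 kcal/mol for the reaction energy in electronic energy between the separate, relaxed molecules of the two sides at ωB97M-V/def2-TZVP//B3LYP-D3(BJ)/def2-SVP in the gas phase lies 0.5 kcal/mol over the calculated value and counts as a hit.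

The path itself comes with a reaction energy in electronic energy between the minima at the two ends of the path at ωB97M-V/def2-TZVP//B3LYP-D3(BJ)/def2-SVP in the gas phase that comes to -2.7 kcal/mol. Beside that stands a reaction energy in electronic energy between the minima at the two ends of the path at B3LYP-D3(BJ)/def2-SVP in the gas phase that comes to -6.2 kcal/mol.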